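What is the barrier of the step `n1c(CCCC)n(c([c:8]1[Cl:7])CN)Cc1ccc(cc1)-c1ccccc1C(=O)O.C1[NH:4]CCC1>>C1CC[NH+:4]([c:8]2c(CN)n(Cc3ccc(-c4ccccc4C(O)=O)cc3)c(CCCC)n2)C1.[Cl-:7]`, and which of its possible numbers is meant?

Two bonds change: C8-N4 forms and C8-Cl7 breaks. The substrate holds a five-membered ring with two nitrogen atoms, and the pyrrolidine is a five-membered ring with one nitrogen atom. C8 belongs to the ring with two nitrogen atoms and bears Cl7; N4 is the ring nitrogen of the pyrrolidine and bears one hydrogen. Both reactants are neutral. In the product N4 keeps that hydrogen, is bonded to C8 and carries a formal positive charge, while Cl7 stands alone as chloride with a formal negative charge. The carboxylic acid group and the aminomethyl group of the substrate stay as drawn.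

The step is an attack by a neutral amine on a heteroaryl carbon that bears chlorine.

How high is the saddle point of this step? In which kind of energy, and above which zero?

For the answer, gas-phase electronic energy is meant, measured from the isolated molecules, unless noted. Both geometries and energies were produced by a neural network potential named OrbMol v2. For this saddle point the computation gives a barrier of 29.7 kcal/mol in electronic energy above the separated molecules. The path was followed from a single starting conformer.

What happens to that number when the kind of energy changes? The next kind of energy here is free energy. The treatment of low modes after Grimme gives each vibration an entropy between that of a harmonic oscillator and that of a free rotor, the closer to the rotor the softer the vibration, while zero-point energy and enthalpy stay harmonic. The saddle point now carries a barrier of 43.8 kcal/mol in free energy (low modes treated after Grimme, 298 K, 1 atm) above the isolated molecules. The barrier measured from the isolated molecules climbs by 14.1 kcal/mol when free energy takes the place of electronic energy.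

From where is the barrier counted? Two partners offer two zeros. The second zero gives the saddle point a barrier of 38.6 kcal/mol in electronic energy above the two partners' complex. The electronic barrier is 8.9 kcal/mol higher from the partners' complex than from the separated molecules. That second zero also carries a barrier of 39.2 kcal/mol in free energy above the complex of the two partners.

Where does the step lead? The step has a -19.7 kcal/mol reaction energy in electronic energy from start to end of the path, with the products still together as an ion pair (counted from the reactants' complex, not from the separated molecules). The potential imitates ωB97M-V with def2-TZVPD. A correction fitted to DFT on like steps lowered the energy of the saddle point by three tenths of a kcal/mol.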